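In `[C-:4]#[O+:6].N#C[C:5](=O)[OH:2]>>N#C[C:5](=O)[C:4](=[O:6])[OH:2]`, C5 carries a cyano group, a doubly bonded oxygen and the hydroxyl oxygen O2, which keeps its hydrogen on both sides of the arrow. C4 is the carbon of carbon monoxide, formally negative and bonded to O6 alone, and O6 bears the formal positive charge. In the product C4 stands between C5 and O2, with O6 still on it; C5 and C4 are both carbonyl carbons, and the cyano group remains on C5. Reading the two sides against each other, C5-C4 forms, C4-O2 forms and C5-O2 breaks, while C4-O6 is drawn as a triple bond on the left and as a double bond on the right. Carbon monoxide thus enters the bond between C5 and O2. The saddle point of this step and the minima on both sides were optimised at B3LYP-D3(BJ)/def2-SVP, and every other level here is a single point on those geometries. At the saddle point C4, C5 and O2 form a three-membered ring, and C4-O6 lies outside it.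

How high does this saddle point lie, and how far does that height differ from one level to the next? Barriers are counted from the separated molecules; unless something else is named they are given in electronic energy, in the gas phase, at B3LYP-D3(BJ)/def2-SVP. What does each single-point level do to the barrier? In electronic energy in the gas phase, the change from B3LYP-D3(BJ)/def2-SVP to M06-2X/def2-TZVP//B3LYP-D3(BJ)/def2-SVP raises the barrier, counted from the separated molecules, by 7.7 kcal/mol. Turning to the second single-point level, in electronic energy in the gas phase, the change from B3LYP-D3(BJ)/def2-SVP to ωB97M-V/def2-TZVP//B3LYP-D3(BJ)/def2-SVP raises the barrier, counted from the separated molecules, by 6.1 kcal/mol. What, then, are the barriers themselves? With the saddle point and the minima on both sides kept as optimised at B3LYP-D3(BJ)/def2-SVP, the barrier in electronic energy above the separated molecules in the gas phase comes to 54.5 kcal/mol at B3LYP-D3(BJ)/def2-SVP, 62.2 kcal/mol at M06-2X/def2-TZVP and 60.7 kcal/mol at ωB97M-V/def2-TZVP.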